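Question: how far does the computed barrier of the step below differ from one level of theory to the next when the structures stay fixed?

Read from the structures in `CC[C:7](/[CH:3]=[C:1](/C)[O:8][C:6](C)=O)=[N:9]\C>>CC/[C:7](=[CH:3]/[C:1](C)=[O:8])[N:9](C)[C:6](C)=O`, C7 carries an ethyl group and is double-bonded to N9, which bears a methyl group. C7 is also joined to C3, which bears one hydrogen and is double-bonded to C1. C1 carries a methyl group and O8, and O8 holds the acetyl group, whose carbonyl carbon is C6. The chain of N9, C7, C3, C1 and O8 thus links the nitrogen to the oxygen that holds the acetyl group. On the right-hand side, N9 holds the acetyl group beside its methyl group, C1 carries O8 as a carbonyl oxygen, and C7 keeps the ethyl group. N9-C6 forms and O8-C6 breaks. C7-C3 rises to a double bond and C1-O8 rises to a double bond. N9-C7 drops to a single bond and C3-C1 drops to a single bond.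

The step drawn here, read from left to right, is a 1,5-shift of an acyl group from oxygen to nitrogen.

The saddle point and the minima on both sides were optimised at B3LYP-D3(BJ)/def2-SVP, and every other level is a single point on those structures. The level is B3LYP-D3(BJ)/def2-SVP in the gas phase and the energies are given in electronic energy, unless something else is named; a barrier is counted from the reactant at its lowest located minimum. What does each of the other levels do to the barrier, and what barrier and reaction energy does each one give?

Begin with the two levels on the other basis set. Going from B3LYP-D3(BJ)/def2-SVP to B3LYP/6-31G(d)//B3LYP-D3(BJ)/def2-SVP, in electronic energy in the gas phase, raises the barrier, counted from the reactant at its lowest located minimum, by 1.3 kcal/mol (this shift includes the effect of dropping the dispersion correction). For the second of them, going from B3LYP-D3(BJ)/def2-SVP to B3LYP-D3(BJ)/6-31G(d)//B3LYP-D3(BJ)/def2-SVP, in electronic energy in the gas phase, moves the barrier, counted from the reactant at its lowest located minimum, by 0.8 kcal/mol, which counts as about the same. The remaining two levels keep the basis set and change the density functional. With the first of these, going from B3LYP-D3(BJ)/def2-SVP to PBE0-D3(BJ)/def2-SVP//B3LYP-D3(BJ)/def2-SVP, in electronic energy in the gas phase, lowers the barrier, counted from the reactant at its lowest located minimum, by 1.7 kcal/mol. With the second, going from B3LYP-D3(BJ)/def2-SVP to ωB97X-D/def2-SVP//B3LYP-D3(BJ)/def2-SVP, in electronic energy in the gas phase, moves the barrier, counted from the reactant at its lowest located minimum, by 0.7 kcal/mol, which counts as about the same.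

Now the barriers themselves. Keeping the structures of the saddle point and of the minima on both sides as B3LYP-D3(BJ)/def2-SVP gave them, the barrier in electronic energy above the reactant at its lowest located minimum in the gas phase is 5.8 kcal/mol at B3LYP-D3(BJ)/def2-SVP, 7.1 kcal/mol at B3LYP/6-31G(d), 6.6 kcal/mol at B3LYP-D3(BJ)/6-31G(d), 4.1 kcal/mol at PBE0-D3(BJ)/def2-SVP and 6.5 kcal/mol at ωB97X-D/def2-SVP.

What remains is the reaction energy of the step, taken in the same order of levels. The step comes out with a reaction energy of -12.3 kcal/mol in electronic energy between the separate, relaxed molecules of the two sides at B3LYP-D3(BJ)/def2-SVP in the gas phase. The calculation on the other basis set yields a reaction energy of -9.5 kcal/mol in electronic energy between the separate, relaxed molecules of the two sides at B3LYP/6-31G(d)//B3LYP-D3(BJ)/def2-SVP in the gas phase, and beside it stands a reaction energy of -11.2 kcal/mol in electronic energy between the separate, relaxed molecules of the two sides at B3LYP-D3(BJ)/6-31G(d)//B3LYP-D3(BJ)/def2-SVP in the gas phase. With the two other functionals, the step has a reaction energy of -13.0 kcal/mol in electronic energy between the separate, relaxed molecules of the two sides at PBE0-D3(BJ)/def2-SVP//B3LYP-D3(BJ)/def2-SVP in the gas phase and a reaction energy of -13.2 kcal/mol in electronic energy between the separate, relaxed molecules of the two sides at ωB97X-D/def2-SVP//B3LYP-D3(BJ)/def2-SVP in the gas phase.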